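The forecaster thought of a concerted cycloreversion on seeing this bicyclic framework, with dinitrogen thrown out in a single move. The step in full is `CC(C)O[C@@H]1C[C@H:7]2[N:3]=[N:4][C@:1]1(C)[N:2]=[N:6]2>>CC(C)O[C@@H]1C[CH:7]=[N:3][N:4]=[C:1]1C.[N:6]#[N:2]`.

Before any number, I want the bookkeeping of the structures straight. The reactant `CC(C)O[C@@H]1C[C@H:7]2[N:3]=[N:4][C@:1]1(C)[N:2]=[N:6]2` is a bicycle with bridgeheads C1 and C7. Three bridges join them: the azo unit N2-N6, the azo unit N3-N4, and a two-carbon bridge made of a methylene and a ring carbon that bears the isopropoxy group. That ring carbon is bonded to C1. C1 also carries a methyl group, and C7 carries a hydrogen. C1-N2 and N6-C7 break, and N2 and N6 leave as dinitrogen, `N#N`. In the remaining ring, C1-N4 rises to a double bond, C7-N3 rises to a double bond, and N3-N4 drops to a single bond. What stays behind is `CC1=NN=CC[C@H]1OC(C)C`, a six-membered ring.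

Back to the forecast. The forecaster reasoned that the escaping dinitrogen would be extraordinarily stable, and that the ring left behind would gain an extended conjugated system. With that much energy to release, the transition state should sit early, with the breaking bonds stretched only modestly past a normal single bond. The forecaster argued that both bonds would weaken cooperatively, and that this should keep the barrier low. The forecaster judged that the two breaking bonds would differ slightly. It reasoned that the methyl-bearing quaternary bridgehead C1 could better stabilise the partial electron deficiency building as its bond to nitrogen lengthened. C7, with only a hydrogen, should do less of this. The forecaster expected mild asynchrony, with C1-N2 stretched somewhat past N6-C7 at the saddle point. The forecaster concluded with a value for the barrier, a length for each breaking bond and an early transition state.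

Three things to check now: how high, how long, how far along. The optimised transition state has a single imaginary frequency of 522i cm-1.

How high is the climb? The level is ωB97M-V/def2-TZVP//B3LYP-D3(BJ)/def2-SVP in the gas phase and the energies are given in electronic energy, unless something else is named; a barrier is counted from the minimum at the reactant end of the path. For this molecule the calculation gives a barrier in electronic energy above the minimum at the reactant end of the path at ωB97M-V/def2-TZVP//B3LYP-D3(BJ)/def2-SVP in the gas phase that comes to 11.8 kcal/mol. The blind forecast of 13.0 kcal/mol for the barrier in electronic energy above the minimum at the reactant end of the path at ωB97M-V/def2-TZVP//B3LYP-D3(BJ)/def2-SVP in the gas phase lies 1.2 kcal/mol over the calculated value and counts as a hit. The whole step then delivers a -37.2 kcal/mol reaction energy in electronic energy between the minima at the two ends of the path at ωB97M-V/def2-TZVP//B3LYP-D3(BJ)/def2-SVP in the gas phase.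

Now the lengths, starting with the breaking bond at the methyl-bearing bridgehead. The path opens with a C1-N2 distance of 1.49 Å at the reactant end of the path and arrives at a C1-N2 distance of 1.82 Å at the transition state. The forecast of 2.05 Å for C1-N2 is 0.23 Å longer than the calculated value. The other breaking bond comes next. Here the calculation has an N6-C7 distance of 1.48 Å at the reactant end of the path and an N6-C7 distance of 1.79 Å at the transition state. The forecast of 1.98 Å for N6-C7 is 0.19 Å longer than the calculated value. Side by side, C1-N2 at the transition state, 1.82 Å, and N6-C7, 1.79 Å, are about the same.

Lengths only go so far, so on to bond orders. Bond orders are Wiberg bond orders in the IAO basis and charges are IAO charges, at B3LYP-D3(BJ)/def2-SVP. The two bonds on their way out stand at C1-N2 with a bond order of 0.55 at the transition state and N6-C7 with a bond order of 0.58. Inside the ring, the picture has C1-N4 with a bond order of 1.25, C7-N3 with a bond order of 1.27 and N3-N4 with a bond order of 1.54. The departing pair of nitrogens has N2-N6 with a bond order of 2.34. Of the stretching of the two breaking bonds in the imaginary mode, C1-N2 makes up 46%. The path has a single stage, and along the path C1-N2 and N6-C7 change together.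

How far along is the structure at the top? C1-N2 has covered 42% of the way to its product bond order at the transition state, and N6-C7 has covered 40% of the way to its product bond order. The two breaking bonds have made 41% of their change in bond order on average. The blind forecast that the transition state would be early does not hold: this is a central transition state.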